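The bonds to be made and broken are marked by the atom labels of the reaction as drawn: `CCC[C@H:8]([CH:9]=[CH2:1])[N+:5](C)(C)[O-:3]>>CCC/[CH:8]=[CH:9]\[CH2:1][O:3][N:5](C)C`. As drawn, from left to right, this step is a [2,3]-Meisenheimer rearrangement of an allylic amine oxide. C1-O3 forms and C8-N5 breaks. The reactant is an amine oxide: N5 bears a formal positive charge and carries two methyl groups, C8 and O3, and O3 bears a formal negative charge. C8 is a stereocentre with one hydrogen, a propyl chain and a vinyl group, in which C9 is doubly bonded to the terminal methylene carbon C1. The product carries no formal charges: O3 links N5 to C1, and C8 is bonded to no nitrogen. C1-C9 drops to a single bond, and C9-C8 rises to a double bond. The propyl chain on C8 and the methylene carbon C1 on C9 stand cis across this double bond as drawn, and C8 is no longer a stereocentre.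

As its zero a barrier has the reactant at its lowest located minimum; nothing was optimised in a solvent model: the gas-phase geometries are kept, and the energy in such a model is computed on them as they are; barriers are told in electronic energy, at B3LYP-D3(BJ)/def2-SVP. From a conductor-like polarizable continuum model of acetonitrile to the SMD (solvation model based on density) continuum model of acetonitrile this step's barrier goes from 18.3 kcal/mol to 16.8 kcal/mol: a change of -1.5 kcal/mol. Across the 89 steps counted in this class, eight of ten shifts lie from -1.5 kcal/mol to -0.8 kcal/mol, around a median of -1.0 kcal/mol; this step, itself counted, lies at the lower edge of that span. With a further step of the class in view, the barrier in the conductor-like model of acetonitrile less 1.0 kcal/mol serves as the estimate of the one in the SMD model of acetonitrile; the margin that goes with the estimate is 0.5 kcal/mol, the span's greatest distance from the median; what the margin covers is the shift's spread among the counted steps, not a model's error. Taking this step as the case, 18.3 kcal/mol less 1.0 kcal/mol is 17.3 kcal/mol; the barrier computed in the SMD model of acetonitrile is 16.8 kcal/mol; the two lie 0.5 kcal/mol apart, inside the margin; had nothing been taken off, 1.5 kcal/mol would lie between the two. On the same geometries the more reliable ωB97M-V/def2-TZVP puts this step's gas-phase barrier 11.2 kcal/mol higher than B3LYP-D3(BJ)/def2-SVP does.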